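The bonds that have to be broken in `Cc1ccccc1[C:10]1=[CH:1][C:8](=[O:6])[C:9](=[O:7])[O:3]1>>Cc1ccccc1[C:10]([CH:1]=[C:8]=[O:6])=[O:3].[C-:9]#[O+:7]` are O3-C9 and C9-C8, and no pair of atoms that stands apart on the left is joined on the right. The step drawn here, read from left to right, is a loss of carbon monoxide from a furan-2,3-dione to an alpha-oxoketene. The reactant `Cc1ccccc1[C:10]1=[CH:1][C:8](=[O:6])[C:9](=[O:7])[O:3]1` is a five-membered ring of four carbons and one oxygen. In it O3 is bonded to C9 and to C10, C10 to C1 by a double bond, C1 to C8, and C8 to C9. C8 and C9 are adjacent carbonyl carbons, bearing O6 and O7 respectively. C1 carries one hydrogen, and C10 carries a phenyl ring with a methyl group at the ortho position. Breaking O3-C9 and C9-C8 removes C9 and O7 from the ring as `[C-:9]#[O+:7]`, where C9-O7 is drawn as a triple bond with a formal negative charge on C9 and a formal positive charge on O7. The other product, `Cc1ccccc1[C:10](=[O:3])[CH:1]=[C:8]=[O:6]`, is an open chain. There O3-C10 rises to a double bond, which makes C10 a ketone carbon bearing the aryl ring. C1-C10 drops to a single bond, and C8-C1 rises to a double bond. C1 and C8 are now the ketene unit, which ends in O6. Each reaction energy is taken between the separate, relaxed molecules of the two sides; both levels are run on one set of geometries, from B3LYP-D3(BJ)/def2-SVP; the comparison is of electronic energies in the gas phase. From B3LYP/def2-SVP to B3LYP-D3(BJ)/def2-SVP this step's reaction energy goes from 19.3 kcal/mol to 22.6 kcal/mol; that is a shift of +3.3 kcal/mol. Over 350 counted steps of this class, the median shift is +3.0 kcal/mol and eight of ten fall between +2.6 kcal/mol and +3.2 kcal/mol; among those counted, this step lies over that span. Given a further step of the class, its reaction energy at B3LYP/def2-SVP plus 3.0 kcal/mol stands for the one at B3LYP-D3(BJ)/def2-SVP, with a margin of 0.4 kcal/mol, that span's farthest reach from its median; that margin is on the change of level alone. Applied to this step, the rule turns 19.3 kcal/mol into 22.3 kcal/mol (plus 3.0 kcal/mol); the value computed at B3LYP-D3(BJ)/def2-SVP is 22.6 kcal/mol; 0.3 kcal/mol apart, inside the margin; since the margin is the span's longer side, a step beyond the end nearer the median can still lie inside it. With the geometries unchanged, a better level, ωB97M-V/def2-TZVP, gives this step a reaction energy of +14.1 kcal/mol.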